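The question is which bonds change in `[Cl:2][C:3][Cl:7].CC(C)(c1cc(F)cc(F)c1)[C:5]#[CH:1]>>CC(C)(c1cc(F)cc(F)c1)[C:5]1=[CH:1][C@@:3]1([Cl:2])[Cl:7]` and how high the barrier of this step is.

C3-C1 and C3-C5 have to be made, and C1-C5 goes from the triple bond as drawn to a double bond; no bond as drawn has to be broken outright. Both new bonds end at C3, the carbene carbon of `[Cl:2][C:3][Cl:7]`. As drawn, C3 is neutral, carries Cl2 and Cl7, and has two bonds, which leaves it six electrons in its valence shell. Its partner `[CH:1]#[C:5]C(C)(C)c1cc(F)cc(F)c1` is a terminal alkyne. C1 is the terminal carbon and bears the one alkyne hydrogen; C5 is the internal carbon and bears a quaternary carbon. That quaternary carbon also holds two methyl groups and a difluorophenyl ring, whose two fluorines stand meta to it. The two ends of C1-C5 thus carry different groups: hydrogen on C1, a carbon substituent on C5.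

The bookkeeping is short. C3 goes from two bonds to four, with Cl2 and Cl7 still on it in the product. The one bond that C1-C5 gives up is replaced at each end by a new bond to C3, so C1 and C5 each keep a valence of four. Counting electrons, the carbene pair on C3 and one pair of C1-C5 become the two new bonds.

The product `CC(C)([C:5]1=[CH:1][C:3]1([Cl:2])[Cl:7])c1cc(F)cc(F)c1` is a cyclopropene, with a three-membered carbocycle. Its ring is made of C1, C3 and C5: C3 holds both chlorines, C1 keeps its hydrogen, C5 keeps the quaternary carbon, and C1-C5 is the double bond of the ring. The methyl groups, the aryl ring and its two fluorines stay as drawn. The height of the barrier has to come from the calculation.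

Energies are electronic, at B3LYP-D3(BJ)/def2-SVP; the barrier is counted from the complex of the two partners; each number in a solvent rests on single points at the gas-phase geometries and is set against the gas phase; 0.5 kcal/mol or less counts as about the same. For this addition the calculation finds a barrier of 3.4 kcal/mol in the gas phase. The conductor-like model leaves the barrier unchanged to the tenth of a kcal/mol in acetonitrile and raises it by 0.1 kcal/mol in toluene: both count as about the same as in the gas phase. SMD lowers the barrier by 0.6 kcal/mol in acetonitrile and lowers it by 0.7 kcal/mol in toluene. The two continuum models part most for toluene: SMD gives a barrier 0.8 kcal/mol lower than the conductor-like model. The charges are IAO charges. The labelled atoms are C3 with its chlorines Cl2 and Cl7 in the carbene and C1 and C5 of the alkyne, and at them C3-C1 and C3-C5 form and C1-C5 goes from triple to double. Signs aside, the labelled atoms bear 0.15 e less charge at the transition state than at the reactant end of the path. In every 100 steps computed alike whose labelled atoms bear over 0.10 e less charge, signs aside, at the transition state, acetonitrile in the conductor-like model lowers the barrier in 31, raises it in 34 and leaves it about the same in 35: this step belongs to the 35 with about the same barrier; in SMD acetonitrile lowers this step's barrier.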